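I start with what the forecaster had. What could it see? The structures, the bonds that change, the level and the medium. What stayed hidden? Every number of the calculation. I look at the same drawing. Here is the step: `CC(=O)N1[CH2:1][CH:5]=[C:9]([Si](C)(C)C)[CH2:6]1>>CC(=O)n1[cH:1][cH:5][c:9]([Si](C)(C)C)[cH:6]1.[H][H]`.

I read the ring. It has five atoms: the nitrogen, C1, C5, C9 and C6. The acetyl group sits on the nitrogen. The trimethylsilyl group sits on C9. C5 and C9 carry the double bond. C1 holds H1 and C6 holds H6. The step drawn here, read from left to right, is a loss of dihydrogen from a five-membered ring (a 1,4-elimination across the ring). I write down the changes. H1-C1 breaks. C6-H6 breaks. H1-H6 forms. In the drawn product, C5-C9 drops to a single bond, and C1-C5 and C9-C6 each rise to a double bond.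

Now the forecaster's road. The forecaster mistakenly judged this hydrogen transfer across the ring to be unfavourable in its orbital topology, when such a suprafacial loss of dihydrogen is in fact thermally allowed. It argued that the energy gained at the end of the path should do little to ease that supposed penalty. The forecaster assumed that the acetyl group and the trimethylsilyl group would each leave the barrier nearly untouched. It concluded that the barrier should lie close to that of the parent carbocyclic analogue. The forecaster thought the two breaking bonds nearly equivalent. It expected a transition state close to symmetric. Both carbon-hydrogen distances should stretch far past their normal length, and both should end up alike. The forecaster judged the whole step roughly thermoneutral, so it expected the transition state to sit about midway.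

I keep that in mind and turn to the calculation. Energy comes next. Unless something else is named, an energy here is an electronic energy at ωB97X-D/def2-TZVP on geometries from B3LYP-D3(BJ)/def2-SVP in the gas phase and a barrier is counted from the reactant at its lowest located minimum. The medium is the quick question. Going from the gas phase to a conductor-like polarizable continuum model of acetonitrile at B3LYP-D3(BJ)/def2-SVP, in electronic energy, raises the barrier, counted from the reactant at its lowest located minimum, by 1.1 kcal/mol. Going from the gas phase to a conductor-like polarizable continuum model of toluene at B3LYP-D3(BJ)/def2-SVP, in electronic energy, moves the barrier, counted from the reactant at its lowest located minimum, by 0.5 kcal/mol: the two values count as about the same. Now, how high is the transition state? Level after level on the same structures (the saddle point and the minima on both sides, from B3LYP-D3(BJ)/def2-SVP), the barrier in electronic energy above the reactant at its lowest located minimum in the gas phase reads 57.1 kcal/mol at B3LYP-D3(BJ)/def2-SVP, 62.3 kcal/mol at M06-2X/6-31G(d), 56.7 kcal/mol at PBE0-D3(BJ)/def2-SVP, 61.3 kcal/mol at ωB97X-D/def2-SVP and 61.6 kcal/mol at ωB97X-D/def2-TZVP. The blind forecast of 47.0 kcal/mol for the barrier in electronic energy above the reactant at its lowest located minimum at ωB97X-D/def2-TZVP//B3LYP-D3(BJ)/def2-SVP in the gas phase was 14.6 kcal/mol too low.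

I move to the distances. I take H1-C1. The optimised structures have H1-C1 at 1.11 Å at the reactant end of the path and H1-C1 at 1.52 Å at the transition state. The forecast of 1.47 Å for H1-C1 was 0.05 Å too short, which counts as a hit. Next I take C6-H6. The same structures pair C6-H6 at 1.11 Å at the reactant end of the path with C6-H6 at 1.50 Å at the transition state. The forecast of 1.48 Å for C6-H6 was 0.02 Å too short, which counts as a hit. I check the new bond as well. The calculation has H1-H6 at 1.09 Å and H1-H6 at 0.76 Å at the product end of the path.

Distances are settled. I want the bonding now, and for that I need a scale. By bond order is meant the Wiberg bond order in the IAO basis, by charge the IAO charge, at B3LYP-D3(BJ)/def2-SVP. The transition state carries H1-C1 with a bond order of 0.47 at the transition state, C6-H6 with a bond order of 0.48 and H1-H6 with a bond order of 0.40. Around the ring it has C1-C5 with a bond order of 1.24, C9-C6 with a bond order of 1.22 and C5-C9 with a bond order of 1.61. I check the two departing hydrogens. They carry 0.13 e on H1 at the reactant end of the path and 0.14 e on H6. The transition state has -0.01 e on H1 at the transition state and 0.00 e on H6.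

Last comes the look of the transition state. Along the path the bonds change in one stage. How far has each bond come? H1-C1 has covered 49% of the way to its product bond order at the transition state. C6-H6 has covered 48% of the way to its product bond order. H1-H6 has covered 41% of the way to its product bond order. On average the three forming and breaking bonds stand at 46% of their change in bond order. The blind forecast that the transition state would be central holds: the transition state is central.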